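Start from the drawing. Partner A is `C=[C:9](C)[N+:8](=[CH2:1])[NH-:7]`, which bears C1, N7, N8 and C9, and partner B is `[H][H]`, which bears Ha and Hb. In `C=[C:9](C)[N+:8]([NH-:7])=[CH2:1]` the central N8 carries a formal positive charge and three neighbours: the methylene carbon C1 through a double bond, the anionic N7, and C9. C9 is the inner carbon of an isopropenyl group, with a methyl group and a terminal methylene on it. The products are `C=[CH:9]C` and `[CH2:1]=[N:8][NH2:7]`. To get there, N7-Ha forms, C9-Hb forms, Hb-Ha breaks and C9-N8 breaks. Both hydrogens of the small molecule end up on atoms that flank N8.

What would one anticipate from the structures alone? The forecaster reasoned that the anionic N7 acts as a localized base that should polarize the hydrogen molecule and pull Ha toward itself. It reasoned that this polarization would weaken Hb-Ha at an early point of the step. The forecaster pictured Hb going over to C9 as the hydride end, with C9 expected to accept it next to the cationic N8. The forecaster argued that four coupled bond changes in a cyclic arrangement should cost something, and that giving up the charge separation should ease the climb. At the saddle point it expected a stretched Hb-Ha and a still long N7-Ha, with the proton only partly handed over. By fractional change in bond order, the forecaster judged that Hb-Ha would be the one further along.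

Now the geometry. The optimised saddle point has N7-Ha at 1.24 Å and C9-Hb at 1.58 Å and Hb-Ha at 1.06 Å and C9-N8 at 1.56 Å at the transition state. For reference, the ends of the path show Hb-Ha at 0.77 Å at the reactant end of the path and C9-N8 at 1.47 Å. On the N-H distance: the blind forecast of 1.38 Å for N7-Ha at the transition state is 0.14 Å longer than the calculated value and counts as a hit. The forecast of 0.98 Å for Hb-Ha is 0.08 Å shorter than the calculated value and counts as a hit.

How far has each bond come? A note on definitions: the bond orders are of Wiberg's kind, in the IAO basis and the charges are IAO charges, at B3LYP-D3(BJ)/def2-SVP. In these terms Hb-Ha stands at 63% of its change in bond order at the transition state, and N7-Ha stands at 53% of its change in bond order. As for which of these two is ahead, the blind forecast that Hb-Ha would be further along than N7-Ha at the transition state has the numbers leaning in its favour: they put Hb-Ha ahead, though not by enough on every measure for a firm call. The carbon side is a different matter: C9-Hb stands at 39% of its change in bond order at the transition state, while C9-N8 stands at 14% of its change in bond order. For the sequence, along the path C9-N8 lags behind Hb-Ha. Overall, the path has a single stage and the saddle point is central.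

What does it cost to shape each partner for this? Conventions for the energies: the level is ωB97M-V/def2-TZVP//B3LYP-D3(BJ)/def2-SVP in the gas phase and the energies are given in electronic energy, unless something else is named; a barrier is counted from the separated molecules. The calculation finds that the electronic distortion energy of partner B at B3LYP-D3(BJ)/def2-SVP in the gas phase, 21.0 kcal/mol, is smaller than that of partner A, 23.3 kcal/mol. Against these stands an electronic interaction energy of -5.4 kcal/mol between the two distorted partners at the transition state at B3LYP-D3(BJ)/def2-SVP in the gas phase.

How high is the climb, then? The transition state sits on a barrier in electronic energy above the separated molecules at ωB97M-V/def2-TZVP//B3LYP-D3(BJ)/def2-SVP in the gas phase that comes to 44.8 kcal/mol. Concerning that height, the blind forecast of 32.0 kcal/mol for the barrier in electronic energy above the separated molecules at ωB97M-V/def2-TZVP//B3LYP-D3(BJ)/def2-SVP in the gas phase lies 12.8 kcal/mol under the calculated value. The step ends with a reaction energy of -36.9 kcal/mol in electronic energy between the separate, relaxed molecules of the two sides at ωB97M-V/def2-TZVP//B3LYP-D3(BJ)/def2-SVP in the gas phase.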